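`C[C:9](C)=[S+:2][O-:5].C[C:4]#[CH:7]>>C[C:9]1(C)[S:2][O:5][C:4](C)=[CH:7]1`

`C[C:9](C)=[S+:2][O-:5].c1cc([C:4]#[CH:7])ccn1>>C[C:9]1(C)[S:2][O:5][C:4](c2ccncc2)=[CH:7]1`

One class holds both reactions shown: taken from left to right as drawn, either one is a 1,3-dipolar cycloaddition of a sulfine (a thiocarbonyl oxide) to an alkyne.

The single change between the two reactions lies in the alkyne: the methyl member carries a methyl group on C4, and the 4-pyridyl member carries a 4-pyridyl group there, a six-membered ring with one nitrogen, bonded to C4 through the ring carbon para to that nitrogen. On the left-hand side of each reaction stand two separate molecules. One is the sulfine, in which C9 bears two methyl groups and is double-bonded to S2, with a formal positive charge on S2 and a formal negative charge on O5. The other is the terminal alkyne, with its triple bond between C4 and C7. On the right-hand side stands one molecule, a five-membered ring of C9, S2, O5, C4 and C7 that has no formal charges. Two bonds are new on that side: C9-C7 forms and O5-C4 forms. C9-S2 drops to a single bond, and C7-C4 drops to a double bond. The changed group sits directly on C4, an atom whose bonds change: on the left-hand side C4 is an alkyne carbon, and on the right-hand side it is the ring carbon bonded to O5.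

One definition serves both members: right-hand side less left-hand side, taken between the separate, relaxed molecules of the two sides; the same structures, those optimised in the gas phase, are used in both media; the reaction energies compared are electronic ones, from the single level B3LYP-D3(BJ)/def2-SVP; a difference of 1.0 kcal/mol or less is too close to call; above that, the lower reaction energy is the more negative or less positive one. In the gas phase the reaction energy of the methyl member is -59.7 kcal/mol and that of the 4-pyridyl member -60.3 kcal/mol; neither is named as the lower, since 0.6 kcal/mol is too close to call. The reaction energies in a conductor-like polarizable continuum model of acetonitrile are -54.2 kcal/mol (the methyl member) and -55.6 kcal/mol (the 4-pyridyl member); the two differ by 1.4 kcal/mol, with the 4-pyridyl member the lower. The 4-pyridyl member's reaction energy less the methyl member's equals the energy of an exchange on paper, in which the 4-pyridyl member's reaction runs forwards and the methyl member's backwards. The step from the gas phase to the conductor-like model of acetonitrile changes the reaction energy of the methyl member by +5.5 kcal/mol and that of the 4-pyridyl member by +4.7 kcal/mol; with its sign, the difference is -0.6 kcal/mol before and -1.4 kcal/mol after the change, 0.8 kcal/mol apart. Within the class (566 counted pairs from 461 reactions), the median sizes are 4.7 kcal/mol for the shift of a reaction energy and 0.5 kcal/mol for the change of a difference; in eight pairs out of ten the change stays at 1.0 kcal/mol or less; for the 435 pairs that can be ranked in the gas phase, the ranking in the conductor-like model of acetonitrile is the same in 411, reversed in 1 and too close to call in 23; the pairs counted for the class include this pair. If a pair is a new one of this class, no correction is applied: the difference in the gas phase is taken over in the conductor-like model of acetonitrile, and eight times out of ten that misses by 1.0 kcal/mol or less; of the 435 ranked pairs the ranking survives in 411; one reaction energy alone shifts by 4.7 kcal/mol in the median, at least double the 0.5 kcal/mol of a difference; the accuracy of the continuum model is not what these counts test. This pair's own difference changes by 0.8 kcal/mol between the two settings, within the rule's 1.0 kcal/mol; the call is too close in the gas phase; in the conductor-like model of acetonitrile the lower reaction energy belongs to the 4-pyridyl member.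

How often such an estimate holds was counted on some computed cases of the class; for further cases it may hold less often.

Oxidised sulfur needs a larger basis than def2-SVP. For steps of this kind the more reliable ωB97M-V/def2-TZVP puts the gas-phase reaction energy about 12 kcal/mol higher than B3LYP-D3(BJ)/def2-SVP does.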